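Looking at `CC(=O)OCc1cccc[n:4]1.C[C:7](=[O:9])[O:1][OH:8]>>CC(=O)OCc1cccc[n+:4]1[O-:8].C[C:7]([OH:9])=[O:1]`, with N4-O8 and H8-O9 to be made and O8-H8 and O8-O1 to be broken, what is each molecule on the two sides, and what happens at those atoms?

As drawn, from left to right, this step is an oxidation of a pyridine at nitrogen to its N-oxide by a peracid.

Take the left side. The pyridine is a six-membered ring with one nitrogen. N4 is that nitrogen, and the ring carbon beside it bears a methylene group that carries an acetate ester through the ester's single-bonded oxygen. The peracid is peracetic acid, a chain that runs from C7 through O1 to O8 and ends at H8, with O9 double-bonded to C7.

The right side also holds two molecules. One is the same pyridine with O8 now on N4, drawn with a positive formal charge on N4 and a negative formal charge on O8. The other is acetic acid, in which O1 is the carbonyl oxygen on C7 and O9 bears the former H8.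

N4-O8 is the new bond at the ring nitrogen. O8-O1, the single bond between the two peroxide oxygens, is lost. O8-H8 breaks as well, and H8-O9 forms on the oxygen that was the carbonyl oxygen of the peracid. At C7 the two oxygens change roles: C7-O1 rises to a double bond, and C7-O9 drops to a single bond. O8 ends bonded to N4 alone.

Everything here is at B3LYP-D3(BJ)/def2-SVP in the gas phase, the geometries and harmonic frequencies too; both reaction energies are differences between the separate, relaxed molecules of the two sides, product side less reactant side; in this class two molecules become two others; each species counts as an ideal gas at 1 atm, 298.15 K.

For this step the calculation gives a reaction energy of -26.9 kcal/mol in electronic energy and of -26.2 kcal/mol in free energy: its correction is +0.7 kcal/mol.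

By itself the entropy term is +0.4 kcal/mol: no molecule is gained or lost, so little free motion is traded for vibration or back; the rest of the correction, +0.3 kcal/mol, is zero-point energy and thermal enthalpy.

Taking every class together, over 2,071 computed steps in which two molecules become two others, none larger than 23 non-hydrogen atoms, the correction has a median of +1.9 kcal/mol, and four in five lie between +0.1 kcal/mol and +3.7 kcal/mol; where no class is known, add 1.9 kcal/mol to the electronic reaction energy and keep a margin of 1.8 kcal/mol. A step run backwards has the opposite correction, though, so that estimate holds only for steps like those counted.

Narrowed to this class (58 counted steps) the median correction is +1.0 kcal/mol and four in five fall between +0.8 kcal/mol and +1.7 kcal/mol; the step told here stands under that range.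

For a further step of the class: add 1.0 kcal/mol to its electronic reaction energy to obtain the one in free energy; margin 0.7 kcal/mol (how far that range reaches from its median); neither margin says how accurate a reaction energy is at this level: each measures the spread of the correction.

The coarser rule, worked on this step, gives -25.0 kcal/mol where the calculation has -26.2 kcal/mol: 1.2 kcal/mol apart, inside the coarser rule's margin of 1.8 kcal/mol.

By the class's median, -26.9 kcal/mol plus 1.0 kcal/mol, the estimate for this step is -25.9 kcal/mol: a gap of 0.3 kcal/mol to the computed -26.2 kcal/mol, inside the class's margin of 0.7 kcal/mol; of the two the class's rule lands nearer; a step beyond the end of the class's range that lies nearer the median can still lie inside the class's margin, which is that range's longer side.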